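`CC(=O)OC[C:3]1=[CH:8][CH:7]=[CH:1][S:9][C:5]1(C)C`

Notes to self, so I can rebuild this step later without the paper. Start with the drawing. The ring is six-membered: S9, C1, C7, C8, C3, C5. C5 is the saturated ring carbon; it carries two methyl groups and sits between S9 and C3. C3 carries a methylene that leads through oxygen to the acetate ester group. C1, C7 and C8 each carry one hydrogen. The reaction as drawn: `CC(=O)OC[C:3]1=[CH:8][CH:7]=[CH:1][S:9][C:5]1(C)C>>CC(=O)OC[C:3](/[CH:8]=[CH:7]\[CH:1]=[S:9])=[C:5](C)C`.

The step drawn here, read from left to right, is a six-electron ring opening of a 2H-thiopyran, in which the bond from sulfur to the saturated ring carbon breaks, to an open-chain thiocarbonyl compound with a cis middle double bond.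

Read across the arrow. S9-C5 breaks. S9-C1 rises to a double bond, C5-C3 rises to a double bond and C8-C7 rises to a double bond. C3-C8 drops to a single bond, and C7-C1 drops to a single bond. C3 and C5 are neighbours, so the arm with the ester group and the two methyl groups end up on the two carbons of one double bond in the product, while sulfur ends as the terminal atom of the chain, on C1.

The saddle point and the minima on both sides were optimised at B3LYP-D3(BJ)/def2-SVP, and every other level here is a single point on those geometries. Open questions: how high is the saddle point above the ring? Does the open chain lie above the ring or below it, and by how much? How much do those numbers differ when the level changes and the geometries stay fixed?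

One convention comes ahead of any energy: the level here is B3LYP-D3(BJ)/def2-SVP in the gas phase and the kind of energy electronic energy, save where another is named; a barrier is measured from the reactant at its lowest located minimum. The step has a 22.3 kcal/mol barrier above the reactant at its lowest located minimum, in electronic energy at B3LYP-D3(BJ)/def2-SVP in the gas phase. For the two minima the calculation finds a reaction energy of 15.9 kcal/mol between the reactant and the product, each at its lowest located minimum, in electronic energy at B3LYP-D3(BJ)/def2-SVP in the gas phase.

Next, the basis set alone changes. This single point gives a 23.3 kcal/mol barrier above the reactant at its lowest located minimum, in electronic energy at B3LYP-D3(BJ)/def2-TZVP//B3LYP-D3(BJ)/def2-SVP in the gas phase. The two minima come to a reaction energy of 14.8 kcal/mol between the reactant and the product, each at its lowest located minimum, in electronic energy at B3LYP-D3(BJ)/def2-TZVP//B3LYP-D3(BJ)/def2-SVP in the gas phase. In electronic energy in the gas phase, the change from B3LYP-D3(BJ)/def2-SVP to B3LYP-D3(BJ)/def2-TZVP//B3LYP-D3(BJ)/def2-SVP moves the barrier, counted from the reactant at its lowest located minimum, by 1.0 kcal/mol, which counts as about the same.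

The next single point changes both parts of the level's name. The saddle point now stands at a 28.5 kcal/mol barrier above the reactant at its lowest located minimum, in electronic energy at M06-2X/6-311+G(d,p)//B3LYP-D3(BJ)/def2-SVP in the gas phase. The two minima are separated by a reaction energy of 17.1 kcal/mol between the reactant and the product, each at its lowest located minimum, in electronic energy at M06-2X/6-311+G(d,p)//B3LYP-D3(BJ)/def2-SVP in the gas phase. In electronic energy in the gas phase, the change from B3LYP-D3(BJ)/def2-SVP to M06-2X/6-311+G(d,p)//B3LYP-D3(BJ)/def2-SVP raises the barrier, counted from the reactant at its lowest located minimum, by 6.2 kcal/mol.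

The last single point also differs in both parts of the name, and it uses the basis set of the second level in these notes. Here the step has a 28.2 kcal/mol barrier above the reactant at its lowest located minimum, in electronic energy at PBE0-D3(BJ)/def2-TZVP//B3LYP-D3(BJ)/def2-SVP in the gas phase. The two minima are separated by a reaction energy of 19.8 kcal/mol between the reactant and the product, each at its lowest located minimum, in electronic energy at PBE0-D3(BJ)/def2-TZVP//B3LYP-D3(BJ)/def2-SVP in the gas phase. In electronic energy in the gas phase, the change from B3LYP-D3(BJ)/def2-SVP to PBE0-D3(BJ)/def2-TZVP//B3LYP-D3(BJ)/def2-SVP raises the barrier, counted from the reactant at its lowest located minimum, by 5.9 kcal/mol.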